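Start with the bonds, and read them off the reaction as drawn: `[BH3-:5][NH3+:1].COC[C:8](c1ccc(Cl)cc1)=[O:4]>>[BH2:5][NH2:1].COC[C@@H:8](c1ccc(Cl)cc1)[OH:4]`. Two bonds have to form, H1-O4 and H5-C8, and two have to break, H1-N1 and B5-H5. So H1 leaves N1 for O4, and H5 leaves B5 for C8. C8-O4, the carbonyl bond, drops to a single bond. As drawn, from left to right, this step is a transfer of two hydrogens from an amine borane to a carbonyl group.

Now you ask: how high is the barrier of this step? In which kind of energy? Counted from where? One saddle point, so how many numbers can you quote for it?

Unless something else is named, an energy here is an electronic energy at ωB97M-V/def2-TZVP on geometries from B3LYP-D3(BJ)/def2-SVP in the gas phase, and a barrier is counted from the separated molecules. On that footing the saddle point carries a 5.4 kcal/mol barrier in electronic energy above the separated molecules at ωB97M-V/def2-TZVP//B3LYP-D3(BJ)/def2-SVP in the gas phase. What does zero-point energy do to it? The calculation gives a 4.4 kcal/mol barrier in electronic energy with zero-point energy above the separated molecules at ωB97M-V/def2-TZVP//B3LYP-D3(BJ)/def2-SVP in the gas phase. And enthalpy? Here you find a 3.5 kcal/mol barrier in enthalpy above the separated molecules at ωB97M-V/def2-TZVP//B3LYP-D3(BJ)/def2-SVP in the gas phase. Turn to free energy, and you meet a 15.4 kcal/mol barrier in free energy (harmonic, 1 atm) above the separated molecules at ωB97M-V/def2-TZVP//B3LYP-D3(BJ)/def2-SVP in the gas phase.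

What about the soft vibrations? The treatment of low modes after Grimme gives each vibration an entropy between that of a harmonic oscillator and that of a free rotor, the closer to the rotor the softer the vibration, while zero-point energy and enthalpy stay harmonic. That treatment yields a 16.2 kcal/mol barrier in free energy (low modes after Grimme, 1 atm) above the separated molecules at ωB97M-V/def2-TZVP//B3LYP-D3(BJ)/def2-SVP in the gas phase.

Next, the standard state. Switch it and you have a 13.5 kcal/mol barrier in free energy (harmonic, 1 M) above the separated molecules at ωB97M-V/def2-TZVP//B3LYP-D3(BJ)/def2-SVP in the gas phase. With the Grimme treatment the same switch brings a 14.3 kcal/mol barrier in free energy (low modes after Grimme, 1 M) above the separated molecules at ωB97M-V/def2-TZVP//B3LYP-D3(BJ)/def2-SVP in the gas phase.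

So far every count began at the separated molecules. Where else can you begin? The two partners also form a complex, and that complex is a starting point of its own. Here the bare electronic energy gives a 16.2 kcal/mol barrier in electronic energy above the complex of the two partners at ωB97M-V/def2-TZVP//B3LYP-D3(BJ)/def2-SVP in the gas phase. With zero-point energy you have a 13.8 kcal/mol barrier in electronic energy with zero-point energy above the complex of the two partners at ωB97M-V/def2-TZVP//B3LYP-D3(BJ)/def2-SVP in the gas phase. Enthalpy brings a 12.7 kcal/mol barrier in enthalpy above the complex of the two partners at ωB97M-V/def2-TZVP//B3LYP-D3(BJ)/def2-SVP in the gas phase. Free energy brings a 15.8 kcal/mol barrier in free energy (harmonic, 1 atm) above the complex of the two partners at ωB97M-V/def2-TZVP//B3LYP-D3(BJ)/def2-SVP in the gas phase, and the other standard state a 15.8 kcal/mol barrier in free energy (harmonic, 1 M) above the complex of the two partners at ωB97M-V/def2-TZVP//B3LYP-D3(BJ)/def2-SVP in the gas phase. The Grimme treatment brings a 15.2 kcal/mol barrier in free energy (low modes after Grimme, 1 atm) above the complex of the two partners at ωB97M-V/def2-TZVP//B3LYP-D3(BJ)/def2-SVP in the gas phase, and the other standard state a 15.2 kcal/mol barrier in free energy (low modes after Grimme, 1 M) above the complex of the two partners at ωB97M-V/def2-TZVP//B3LYP-D3(BJ)/def2-SVP in the gas phase.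

How far apart do the two zeros lie? Counted from the complex of the two partners the barrier in electronic energy at B3LYP-D3(BJ)/def2-SVP in the gas phase is 13.5 kcal/mol higher than counted from the separated molecules. One caution: in a basis of this size each partner borrows the other's basis functions once the two are close, which lowers the complex and the transition state by a few kcal/mol against the separated molecules (basis-set superposition).

Where does the step lead? The path shows a -16.4 kcal/mol reaction energy in electronic energy between the minima at the two ends of the path at ωB97M-V/def2-TZVP//B3LYP-D3(BJ)/def2-SVP in the gas phase. The path also shows a -13.3 kcal/mol reaction energy in electronic energy between the minima at the two ends of the path at B3LYP-D3(BJ)/def2-SVP in the gas phase.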